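In `N[NH:9][CH2:3][C@@H:7](N)[OH:5]>>N[NH:9][C@@H:7](N)[CH2:3][OH:5]`, C7-N9 forms, C3-O5 forms, C7-O5 breaks and C3-N9 breaks. The class of this step gathers steps that start from one molecule, drawn from two public data sets and recomputed at one level, in each of which, as here, a carbon-nitrogen bond forms, a carbon-oxygen bond forms, a carbon-nitrogen bond breaks and a carbon-oxygen bond breaks. In the steps of one class the same bonds change and the same ones share an atom; the members have at most 9 non-hydrogen atoms. The starting material is an open chain of two carbons with three groups on it that carry nitrogen or oxygen. C3 is a methylene carbon: it bears two hydrogens and is joined to C7 and to N9. N9 is the inner nitrogen of a hydrazino group; it bears one hydrogen and a terminal nitrogen, which carries two hydrogens of its own. C7 is the other end of the chain. It bears one hydrogen, an amino group and the hydroxyl oxygen O5, which carries one hydrogen, and in the drawing it is a stereocentre. The molecule is neutral as drawn, and it has no ring and no double bond. At the saddle point the reacting atoms C3, N9, C7 and O5 form a ring of four atoms. What is new in the product: C7 bears N9 of the hydrazino group beside its amino group and its hydrogen, and C3 bears O5 as a hydroxyl group beside its two hydrogens. In this class one molecule passes through the saddle point; its barriers here are measured from the minimum at the reactant end of the path, at B3LYP-D3(BJ)/def2-SVP, on that level's own geometries and harmonic frequencies, the gas ideal at 1 atm, 298.15 K. To reach a free energy of activation the electronic barrier is corrected for zero-point energy, for thermal enthalpy and, through minus the temperature times its change, for entropy. This step has an electronic barrier of 89.0 kcal/mol; in free energy it stands at 84.2 kcal/mol: a correction of -4.8 kcal/mol. By itself the entropy term is -0.9 kcal/mol: on one molecule's way to the saddle point, translation and nearly all rotation stay as they were. -4.1 kcal/mol is the median correction over 104 of the class's steps, and -5.5 kcal/mol to -2.4 kcal/mol holds four in five of them; the step told here lies inside that range. On a further step of the class take 4.1 kcal/mol off the electronic barrier and keep a margin of 1.7 kcal/mol: that held in at least four of five counted steps. Here: 89.0 kcal/mol less 4.1 kcal/mol leaves 84.9 kcal/mol, against 84.2 kcal/mol computed: 0.7 kcal/mol apart, inside the margin.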